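In `C[CH2:1][OH:9].FC(F)(F)[C:3](c1ccoc1)=[O:5]>>C[CH:1]=[O:9].FC(F)(F)[C@H:3](c1ccoc1)[OH:5]`, the bonds to be made are H1-C3 and H9-O5, and the bonds to be broken are H1-C1 and O9-H9. As drawn, from left to right, this step is an uncatalysed transfer of two hydrogens from an alcohol to a carbonyl group. The alcohol `C[CH2:1][OH:9]` gives up H1 from C1 and H9 from O9. The ketone `[O:5]=[C:3](c1ccoc1)C(F)(F)F` takes them up: C3 carries a trifluoromethyl group and a five-membered ring with one ring oxygen, and O5 is the carbonyl oxygen. H1 passes from C1 to C3, and H9 passes from O9 to O5. C1-O9 rises to a double bond in `CC=O`, and C3-O5 drops to a single bond in `[OH:5][C@@H:3](c1ccoc1)C(F)(F)F`, where C3 carries four different groups.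

The saddle point of this step and the minima on both sides were optimised at B3LYP-D3(BJ)/def2-SVP in the gas phase, and each other level is a single point on those geometries. How high does the saddle point stand above the separated molecules, what does each level give for it, and where do the two sides of the step lie relative to each other?

As a convention for what comes, unless something else is named, barriers are counted from the separated molecules and given in electronic energy, in the gas phase, at B3LYP-D3(BJ)/def2-SVP. The level of the geometries themselves gives a barrier that comes to 18.4 kcal/mol above the separated molecules, in electronic energy at B3LYP-D3(BJ)/def2-SVP in the gas phase. The single points begin with a barrier that comes to 23.9 kcal/mol above the separated molecules, in electronic energy at B3LYP/def2-SVP//B3LYP-D3(BJ)/def2-SVP in the gas phase. Next stands a barrier that comes to 27.4 kcal/mol above the separated molecules, in electronic energy at B3LYP/6-31G(d)//B3LYP-D3(BJ)/def2-SVP in the gas phase. The calculation then arrives at a barrier that comes to 26.2 kcal/mol above the separated molecules, in electronic energy at M06-2X/6-311+G(d,p)//B3LYP-D3(BJ)/def2-SVP in the gas phase. The fifth entry in the sequence is a barrier that comes to 26.7 kcal/mol above the separated molecules, in electronic energy at ωB97X-D/6-311+G(d,p)//B3LYP-D3(BJ)/def2-SVP in the gas phase. The sixth is a barrier that comes to 27.4 kcal/mol above the separated molecules, in electronic energy at ωB97M-V/def2-TZVP//B3LYP-D3(BJ)/def2-SVP in the gas phase.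

Now the two sides of the step, in the same sequence of levels. The level of the geometries gives a -0.9 kcal/mol reaction energy between the separate, relaxed molecules of the two sides, in electronic energy at B3LYP-D3(BJ)/def2-SVP in the gas phase. The first single point yields a -0.6 kcal/mol reaction energy between the separate, relaxed molecules of the two sides, in electronic energy at B3LYP/def2-SVP//B3LYP-D3(BJ)/def2-SVP in the gas phase. Next comes a 0.9 kcal/mol reaction energy between the separate, relaxed molecules of the two sides, in electronic energy at B3LYP/6-31G(d)//B3LYP-D3(BJ)/def2-SVP in the gas phase. The sequence continues with a -2.8 kcal/mol reaction energy between the separate, relaxed molecules of the two sides, in electronic energy at M06-2X/6-311+G(d,p)//B3LYP-D3(BJ)/def2-SVP in the gas phase. After that stands a -1.8 kcal/mol reaction energy between the separate, relaxed molecules of the two sides, in electronic energy at ωB97X-D/6-311+G(d,p)//B3LYP-D3(BJ)/def2-SVP in the gas phase. The last entry is a -2.5 kcal/mol reaction energy between the separate, relaxed molecules of the two sides, in electronic energy at ωB97M-V/def2-TZVP//B3LYP-D3(BJ)/def2-SVP in the gas phase.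

What remains is the shift of the barrier against the level of the geometries, level by level. To start with, in electronic energy in the gas phase, the change from B3LYP-D3(BJ)/def2-SVP to B3LYP/def2-SVP//B3LYP-D3(BJ)/def2-SVP raises the barrier, counted from the separated molecules, by 5.5 kcal/mol. For the next single point, in electronic energy in the gas phase, the change from B3LYP-D3(BJ)/def2-SVP to B3LYP/6-31G(d)//B3LYP-D3(BJ)/def2-SVP raises the barrier, counted from the separated molecules, by 9.0 kcal/mol. Third in the sequence, in electronic energy in the gas phase, the change from B3LYP-D3(BJ)/def2-SVP to M06-2X/6-311+G(d,p)//B3LYP-D3(BJ)/def2-SVP raises the barrier, counted from the separated molecules, by 7.8 kcal/mol. Fourth, in electronic energy in the gas phase, the change from B3LYP-D3(BJ)/def2-SVP to ωB97X-D/6-311+G(d,p)//B3LYP-D3(BJ)/def2-SVP raises the barrier, counted from the separated molecules, by 8.3 kcal/mol. Finally, in electronic energy in the gas phase, the change from B3LYP-D3(BJ)/def2-SVP to ωB97M-V/def2-TZVP//B3LYP-D3(BJ)/def2-SVP raises the barrier, counted from the separated molecules, by 9.0 kcal/mol.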